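For the bonds to be made and broken, look at `C/[C:1](=[N:2]\C1CC1)[N-:8][N+:3]#[C:5]C1CCC1>>C[c:1]1[n:2](C2CC2)[c:5](C2CCC2)[n:3][n:8]1`. One new bond has to form: C5-N2, which joins the nitrogen carrying the cyclopropyl group to the carbon carrying the cyclobutyl group. Nothing in the drawing breaks outright. The other work is a reshuffling of bonds along the chain. In the reactant C1-N2 is drawn double, N8-C1 single and C5-N3 triple; in the product all three are bonds of the ring. The reactant carries a negative charge on N8 and a positive charge on N3, and the product is drawn with neither. The new ring has five members and keeps all three substituents: the methyl, the cyclopropyl and the cyclobutyl group.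

The step drawn here, read from left to right, is a ring closure of an N-imidoyl nitrile imine to a 4H-1,2,4-triazole.

Anyone planning around this step has some plain questions. How high is the barrier? From which starting point is it counted? And how much does the figure move when the method of getting the energy changes?

Unless something else is named, an energy here is an electronic energy at ωB97M-V/def2-TZVP on geometries from B3LYP-D3(BJ)/def2-SVP in the gas phase and a barrier is counted from the reactant at its lowest located minimum. Counted that way, the climb to the saddle point comes out as a barrier of 4.1 kcal/mol in electronic energy above the reactant at its lowest located minimum at ωB97M-V/def2-TZVP//B3LYP-D3(BJ)/def2-SVP in the gas phase.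

Now the starting point. There is one molecule on the left, so no two partners have to find each other, and the count begins from that molecule. The reactant at its lowest located minimum is one zero, and the minimum at the reactant end of the path is another. Starting from that second zero, the calculation has a barrier of 3.7 kcal/mol in electronic energy above the minimum at the reactant end of the path at ωB97M-V/def2-TZVP//B3LYP-D3(BJ)/def2-SVP in the gas phase.

Next comes the method, with the structures left untouched and only the energy taken again. On the geometries optimised at B3LYP-D3(BJ)/def2-SVP, the saddle point's and those of the minima on both sides, the barrier in electronic energy above the reactant at its lowest located minimum in the gas phase comes to 5.4 kcal/mol at B3LYP-D3(BJ)/def2-SVP, 5.7 kcal/mol at M06-2X/6-311+G(d,p), 4.6 kcal/mol at ωB97X-D/6-311+G(d,p), 5.4 kcal/mol at ωB97X-D/def2-SVP and 4.1 kcal/mol at ωB97M-V/def2-TZVP.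

Each of these can be compared with the level that produced the geometries. For one pair, in electronic energy in the gas phase, the change from B3LYP-D3(BJ)/def2-SVP to M06-2X/6-311+G(d,p)//B3LYP-D3(BJ)/def2-SVP moves the barrier, counted from the reactant at its lowest located minimum, by 0.3 kcal/mol: the two values count as about the same. For a second pair, in electronic energy in the gas phase, the change from B3LYP-D3(BJ)/def2-SVP to ωB97X-D/6-311+G(d,p)//B3LYP-D3(BJ)/def2-SVP moves the barrier, counted from the reactant at its lowest located minimum, by 0.8 kcal/mol: the two values count as about the same. For a third, in electronic energy in the gas phase, the change from B3LYP-D3(BJ)/def2-SVP to ωB97X-D/def2-SVP//B3LYP-D3(BJ)/def2-SVP moves the barrier, counted from the reactant at its lowest located minimum, by 0.0 kcal/mol: the two values count as about the same.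

That leaves the place where the step leads, the closed ring.

The step ends with a reaction energy of -58.4 kcal/mol in electronic energy between the minima at the two ends of the path at ωB97M-V/def2-TZVP//B3LYP-D3(BJ)/def2-SVP in the gas phase.

The path shows a reaction energy of -51.3 kcal/mol in electronic energy between the minima at the two ends of the path at B3LYP-D3(BJ)/def2-SVP in the gas phase.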